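`C[Si:7](C)(C)[C@H:9]1[CH:1]=[CH:8][CH:3]=[C:4]1c1ccco1`

A trimethylsilyl group stands on C9, the one ring carbon of the five-membered carbocycle that carries no double bond. Its ring neighbours are C1 and C4, and C4 bears a furan ring. The double bonds of the ring lie at C1-C8 and C3-C4. The step is `C[Si:7](C)(C)[C@H:9]1[CH:1]=[CH:8][CH:3]=[C:4]1c1ccco1>>C[Si:7](C)(C)[C@@H:1]1[CH:9]=[C:4](c2ccco2)[CH:3]=[CH:8]1`. Silicon moves to the neighbouring ring carbon: Si7-C1 forms and Si7-C9 breaks, C9-C4 and C8-C3 rise to double bonds, and C1-C8 and C3-C4 drop to single bonds.

The forecaster reasoned that silicon should migrate with ease because its bonds to carbon are long and polarizable. It expected the furyl ring next to C9 to perturb the barrier only a little. The forecaster argued that the step should run mildly downhill because the silyl group would end one atom further from the furyl ring. It assumed that the furyl ring would stay conjugated in the product, so that the gain would come from the added distance between the two groups.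

How high is the saddle point, and what does the barrier mean for it? For the numbers that come next, barriers are counted from the reactant at its lowest located minimum; unless something else is named they are given in electronic energy, in the gas phase, at ωB97M-V/def2-TZVP//B3LYP-D3(BJ)/def2-SVP. The calculation finds a barrier of 13.8 kcal/mol in electronic energy above the reactant at its lowest located minimum at ωB97M-V/def2-TZVP//B3LYP-D3(BJ)/def2-SVP in the gas phase. The blind forecast of 15.0 kcal/mol for the barrier in electronic energy above the reactant at its lowest located minimum at ωB97M-V/def2-TZVP//B3LYP-D3(BJ)/def2-SVP in the gas phase lies 1.2 kcal/mol over the calculated value and counts as a hit.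

Corrections to the bare electronic energy come one at a time. First stands a barrier of 13.7 kcal/mol in electronic energy with zero-point energy above the reactant at its lowest located minimum at ωB97M-V/def2-TZVP//B3LYP-D3(BJ)/def2-SVP in the gas phase. Next comes a barrier of 13.2 kcal/mol in enthalpy above the reactant at its lowest located minimum at ωB97M-V/def2-TZVP//B3LYP-D3(BJ)/def2-SVP in the gas phase; going from electronic energy to enthalpy at B3LYP-D3(BJ)/def2-SVP in the gas phase moves the barrier, counted from the reactant at its lowest located minimum, by 0.6 kcal/mol, which counts as about the same. The thermal treatment then brings a barrier of 14.4 kcal/mol in free energy (harmonic, 1 atm) above the reactant at its lowest located minimum at ωB97M-V/def2-TZVP//B3LYP-D3(BJ)/def2-SVP in the gas phase, and going from electronic energy to free energy (harmonic, 1 atm) at B3LYP-D3(BJ)/def2-SVP in the gas phase moves the barrier, counted from the reactant at its lowest located minimum, by 0.6 kcal/mol, which counts as about the same. The treatment of low modes after Grimme places each vibration's entropy between that of a harmonic oscillator and that of a free rotor, closer to the rotor the softer the vibration, while zero-point energy and enthalpy stay harmonic. That treatment yields a barrier of 14.4 kcal/mol in free energy (low modes after Grimme, 1 atm) above the reactant at its lowest located minimum at ωB97M-V/def2-TZVP//B3LYP-D3(BJ)/def2-SVP in the gas phase. The standard state is the last variation, with a barrier of 14.4 kcal/mol in free energy (harmonic, 1 M) above the reactant at its lowest located minimum at ωB97M-V/def2-TZVP//B3LYP-D3(BJ)/def2-SVP in the gas phase and, for the softened modes, a barrier of 14.4 kcal/mol in free energy (low modes after Grimme, 1 M) above the reactant at its lowest located minimum at ωB97M-V/def2-TZVP//B3LYP-D3(BJ)/def2-SVP in the gas phase.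

A second zero is available for the count, and there the calculation reports a barrier of 13.8 kcal/mol in electronic energy above the minimum at the reactant end of the path at ωB97M-V/def2-TZVP//B3LYP-D3(BJ)/def2-SVP in the gas phase.

The isomer with silicon on C1 comes with a 1.1 kcal/mol reaction energy in electronic energy between the separate, relaxed molecules of the two sides at ωB97M-V/def2-TZVP//B3LYP-D3(BJ)/def2-SVP in the gas phase. On the balance between the two isomers, the blind forecast of -1.5 kcal/mol for the reaction energy in electronic energy between the separate, relaxed molecules of the two sides at ωB97M-V/def2-TZVP//B3LYP-D3(BJ)/def2-SVP in the gas phase lies 2.6 kcal/mol under the calculated value.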